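Look at the groups that sit on and next to the reacting atoms in this reaction, as drawn: `C[N:4](C)[C:1](=O)C[N:3]=[C:2](N)N>>C[N:4](C)[C:2](N)(N)[N:3]1C[C:1]1=O`. Steps of two public data sets, computed anew, with the same pattern of forming, breaking and order-changing bonds between the same elements make up its class.

What do you have in the reactant? It is one open-chain molecule with a single methylene carbon between its two ends. At one end stands the dimethylamide group: C1 is the carbonyl carbon, bearing the carbonyl oxygen and the methylene carbon, and its third neighbour is N4. N4 carries two methyl groups. At the other end stands a guanidine unit: C2 bears two amino groups, and a double bond joins it to N3. N3 has the methylene carbon as its other neighbour, so that carbon links C1 to N3.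

Which bonds have to change to reach the product? Four of them, and each joins a carbon to a nitrogen. Two bonds form, one breaks, and one changes its order. N4-C1 breaks, which takes the dimethylamino nitrogen off the carbonyl carbon. N4-C2 forms, which places that same nitrogen on the guanidine carbon. C1-N3 forms. C2-N3 drops to a single bond. The methyl groups, the amino groups and the carbonyl oxygen take no part in these changes, and no hydrogen changes place.

What shape do the reacting atoms take at the saddle point? N4, C1, N3 and C2 form a ring of four atoms there.

And what is new in the product? It has a three-membered ring, made of N3, C1 and the methylene carbon, with the carbonyl oxygen on C1. C2 now bears four nitrogens.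

Both barriers are electronic energies in the gas phase, counted from the minimum at the reactant end of the path, on geometries from B3LYP-D3(BJ)/def2-SVP. From M06-2X/def2-TZVP to ωB97M-V/def2-TZVP this step's barrier goes from 67.2 kcal/mol to 66.5 kcal/mol: by -0.7 kcal/mol. Of its class 101 steps are computed alike: for them that move has a median of -0.8 kcal/mol, and eight of ten lie between -1.9 kcal/mol and +0.4 kcal/mol: this step lies inside that span. A next step of this class computed alike: its barrier at M06-2X/def2-TZVP plus the class's median, give or take 1.2 kcal/mol, is what to expect at ωB97M-V/def2-TZVP: it held in eight of ten or more of these steps. This step's own sum, 66.4 kcal/mol, misses its barrier at ωB97M-V/def2-TZVP by 0.1 kcal/mol: within the allowance; taken as it is, the barrier at M06-2X/def2-TZVP misses that at ωB97M-V/def2-TZVP by 0.7 kcal/mol; this step is one of the 101 steps counted.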